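Question: for the loss of dihydrogen from `[CH3:7][C@@H:4]1C(=O)N[C@@H:9]1[CH3:6]`, how high is the barrier, how long are H6-H7 and C9-C4 at the transition state, and where on the path does that transition state lie?

The forecaster thought of a fragmentation in which everything would move in one motion around a ring of six reacting atoms. The drawn structures set the frame for that thought. The reactant is a four-membered ring that holds a carbonyl carbon, a nitrogen and the two carbons C9 and C4. C9 carries the methyl carbon C6, and C4 carries the methyl carbon C7. In the labelled form the step is `O=C1N[C@H:9]([CH3:6])[C@@H:4]1[CH3:7]>>[O-][C+](N[CH:9]=[CH2:6])[CH:4]=[CH2:7].[H][H]`. C6-H6 breaks. C7-H7 breaks. H6-H7 forms, and the two hydrogens leave as `[H][H]`. C9-C4 breaks, which opens the ring. C6-C9 rises to a double bond, C4-C7 rises to a double bond, and the carbonyl C=O drops to a single bond in the drawing, which shows the amide in a charge-separated resonance form. What remains is the open chain `C=CN[C+]([O-])C=C`, with one vinyl group on the nitrogen and one on the former carbonyl carbon.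

On the barrier, the forecaster reasoned that such a loss of dihydrogen from saturated carbon should be very costly, because three strong bonds would have to give way while only the bond between the two hydrogens would pay back at that stage. The forecaster expected two things to reduce the cost. The forecaster argued that the opening of the four-membered ring should return some energy already along the way. The forecaster also held that the emerging double bonds would conjugate with the amide unit, so that the transition state should inherit part of the stabilisation of the product side. Even so, the forecaster expected a barrier out of thermal reach.

On the geometry, the forecaster pictured a distance between the two hydrogens that would already lie close to its value in the product. The ring bond was expected to be stretched past a single bond and yet to be still connected. The forecaster judged bond making and bond breaking to be in rough balance at that point, so it reasoned that the transition state should be central.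

Now the calculation, beginning with the geometry. The starting minimum has C9-C4 at 1.57 Å at the reactant end of the path, C6-H6 at 1.10 Å and C7-H7 at 1.10 Å. At the saddle point the calculation gives lengths of 0.91 Å for H6-H7 and 1.57 Å for C6-H6 and 2.28 Å for C9-C4 and 1.56 Å for C7-H7 at the transition state. For reference, the departing molecule ends with H6-H7 at 0.76 Å at the product end of the path.

The next question is how far each bond has changed; by bond order is meant the Wiberg bond order in the IAO basis, by charge the IAO charge, at B3LYP-D3(BJ)/def2-SVP. The calculation gives an H6-H7 bond order of 0.56 at the transition state. For the two carbon-carbon bonds to the methyl carbons it gives a C6-C9 bond order of 1.56 and a C4-C7 bond order of 1.56. Among the breaking bonds, at the transition state, C6-H6, C9-C4 and C7-H7 are about equally far along. For the two methyl hydrogens, along the path C7-H7 and C6-H6 change together. Over the whole set, the four forming and breaking bonds have made 64% of their change in bond order on average at the transition state, and the calculation gives a synchronicity of 0.96 at the transition state. As for the course of the reaction, the path has a single stage.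

The energies need a convention: barriers are counted from the minimum at the reactant end of the path; unless something else is named they are given in electronic energy, in the gas phase, at ωB97M-V/def2-TZVP//B3LYP-D3(BJ)/def2-SVP. The calculation gives an 85.1 kcal/mol barrier in electronic energy above the minimum at the reactant end of the path at ωB97M-V/def2-TZVP//B3LYP-D3(BJ)/def2-SVP in the gas phase. For the step as a whole it gives a reaction energy of 39.8 kcal/mol in electronic energy between the minima at the two ends of the path at ωB97M-V/def2-TZVP//B3LYP-D3(BJ)/def2-SVP in the gas phase.

The verdicts come item by item. On the height of the climb, the blind forecast of 68.0 kcal/mol for the barrier in electronic energy above the minimum at the reactant end of the path at ωB97M-V/def2-TZVP//B3LYP-D3(BJ)/def2-SVP in the gas phase came out 17.1 kcal/mol too low. On the new bond of the dihydrogen, the blind forecast of 1.05 Å for H6-H7 at the transition state came out 0.14 Å too long, which counts as a hit. On the ring bond, the forecast of 2.15 Å for C9-C4 came out 0.13 Å too short, which counts as a hit. On the place of the saddle point, the blind forecast that the transition state would be central does not hold: this is a late transition state.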